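We begin with the ring of six reacting atoms at the saddle point of `COC/[CH:7]=[CH:2]/[CH:3]=[CH2:6].COC(=O)C[CH:5]=[O:4]>>COC[C@H:7]1[CH:2]=[CH:3][CH2:6][O:4][C@@H:5]1CC(=O)OC`: C7, C2, C3, C6, O4 and C5. As drawn, from left to right, this step is a hetero-Diels-Alder reaction of a diene with a heterodienophile. Let us walk round that ring on the board. In the left-hand molecule, C7 carries the methoxymethyl group and C6 is the methylene end of the chain. In its partner, C5 is the aldehyde carbon, joined to the methylene that carries the ester group, and O4 is its oxygen. Two bonds form, C7-C5 and C6-O4. C2-C3 rises to a double bond. C7-C2 drops to a single bond, C3-C6 drops to a single bond, and C5-O4 drops to a single bond, all in the same step. The saddle point we are discussing is exo.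

The saddle point and the minima on both sides were optimised at B3LYP-D3(BJ)/def2-SVP, and every other level on our board is a single point on those geometries. How high is the barrier at the level of the geometry, and what is the energy of the whole step? What do those two numbers become at the other levels? Here the level is B3LYP-D3(BJ)/def2-SVP in the gas phase, energies are told in electronic energy and a barrier is measured from the separated molecules, save where something else is named.

The calculation gives a barrier of 16.3 kcal/mol at B3LYP-D3(BJ)/def2-SVP in the gas phase, in electronic energy, above the separated molecules. For the whole step, we write down a reaction energy of -29.8 kcal/mol at B3LYP-D3(BJ)/def2-SVP in the gas phase, in electronic energy, between the separate, relaxed molecules of the two sides.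

Now we stay on the same basis set and write the next line of the board. This single point has a barrier of 27.7 kcal/mol at B3LYP/def2-SVP//B3LYP-D3(BJ)/def2-SVP in the gas phase, in electronic energy, above the separated molecules. For the whole step, it has a reaction energy of -20.1 kcal/mol at B3LYP/def2-SVP//B3LYP-D3(BJ)/def2-SVP in the gas phase, in electronic energy, between the separate, relaxed molecules of the two sides. Going from B3LYP-D3(BJ)/def2-SVP to B3LYP/def2-SVP//B3LYP-D3(BJ)/def2-SVP, in electronic energy in the gas phase, raises the barrier, counted from the separated molecules, by 11.4 kcal/mol.

Next we return to the functional of the geometry and change the basis set. This line carries a barrier of 22.9 kcal/mol at B3LYP-D3(BJ)/def2-TZVP//B3LYP-D3(BJ)/def2-SVP in the gas phase, in electronic energy, above the separated molecules. Beside it we put a reaction energy of -20.7 kcal/mol at B3LYP-D3(BJ)/def2-TZVP//B3LYP-D3(BJ)/def2-SVP in the gas phase, in electronic energy, between the separate, relaxed molecules of the two sides. Going from B3LYP-D3(BJ)/def2-SVP to B3LYP-D3(BJ)/def2-TZVP//B3LYP-D3(BJ)/def2-SVP, in electronic energy in the gas phase, raises the barrier, counted from the separated molecules, by 6.6 kcal/mol.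

The final line keeps that basis set and brings in another functional. Here we find a barrier of 26.4 kcal/mol at ωB97X-D/def2-TZVP//B3LYP-D3(BJ)/def2-SVP in the gas phase, in electronic energy, above the separated molecules. Beside it stands a reaction energy of -26.9 kcal/mol at ωB97X-D/def2-TZVP//B3LYP-D3(BJ)/def2-SVP in the gas phase, in electronic energy, between the separate, relaxed molecules of the two sides. Going from B3LYP-D3(BJ)/def2-SVP to ωB97X-D/def2-TZVP//B3LYP-D3(BJ)/def2-SVP, in electronic energy in the gas phase, raises the barrier, counted from the separated molecules, by 10.1 kcal/mol.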